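We begin at the reactant end of the path, with both molecules as drawn and every bond in its drawn place: `C/[N+:5]([O-:4])=[CH:6]/c1cccc(C#N)c1.C[C:8]1=[CH:9]C1>>C[N:5]1[O:4][C@:8]2(C)C[C@@H:9]2[C@H:6]1c1cccc(C#N)c1`. The step drawn here, read from left to right, is a 1,3-dipolar cycloaddition of a nitrone to an alkene. The ring that holds the reacting double bond sits under the dipole's middle atom, and the group on that ring's reacting carbon points away from that atom.

Let us read the left side atom by atom. In the first molecule N5 carries a methyl group and a formal positive charge, O4 is bonded to N5 and carries the formal negative charge, and N5 is double-bonded to C6. C6 carries one hydrogen and a benzene ring, and that ring has a cyano group in the meta position. In the second molecule C8 and C9 share the double bond of a three-membered ring; C8 carries a methyl group, C9 a hydrogen, and a methylene group closes the ring.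

Now the right side. Two bonds form, C6-C9 and O4-C8. C6-N5 drops to a single bond, and C9-C8 drops to a single bond. The formal charges on N5 and O4 are gone from the drawing. The product as drawn keeps a three-membered ring and has a five-membered ring fused to it. C6, C8 and C9 are stereocentres in the drawing. The reacting atoms O4, N5, C6, C9 and C8 form a ring of five atoms at the transition state.

We need two conventions on the board. Unless something else is named, an energy here is an electronic energy at B3LYP-D3(BJ)/def2-SVP in the gas phase and a barrier is counted from the complex of the two partners. The charges are IAO charges and the bond orders are of Wiberg's kind, in the IAO basis. The path runs in one stage.

Now we walk along the path from the reactant end. Take the pair C6 and C9 and the pair O4 and C8: 1% into the stretch of the path in which the bonds change, the electronic energy at B3LYP-D3(BJ)/def2-SVP in the gas phase stands at 6.2 kcal/mol above the complex of the two partners; C6-C9 is 2.72 Å long (bond order 0.05), O4-C8 is 2.58 Å long (0.06). We keep C6-N5 and C9-C8 on the board as well.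

Where on this stretch does the transition state lie? The transition state lies at 41% of the stretch of the path in which the bonds change. How high is that saddle point? The calculation gives a barrier of 13.3 kcal/mol above the complex of the two partners, in electronic energy at B3LYP-D3(BJ)/def2-SVP in the gas phase, and beside it stands a barrier of 15.4 kcal/mol above the complex of the two partners, in electronic energy at ωB97M-V/def2-TZVP//B3LYP-D3(BJ)/def2-SVP in the gas phase. How far have the bond changes come there? Judged by how far the bond changes have come at the transition state, 31% on average (under 40% early, over 60% late), the transition state is early; the per cent of the stretch says where it lies on the way, which is another measure.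

We stay with C6-C9 and O4-C8 at the next point on the board: 49% into the stretch of the path in which the bonds change, the electronic energy at B3LYP-D3(BJ)/def2-SVP in the gas phase stands at 12.4 kcal/mol above the complex of the two partners; C6-C9 is 2.13 Å long (bond order 0.43), O4-C8 is 2.07 Å long (0.38). The point at 49% of that stretch is not the path's end: its energy stands 50.0 kcal/mol above the minimum at the product end of the path. The calculation finds a reaction energy that comes to -37.6 kcal/mol between the minima at the two ends of the path, in electronic energy at B3LYP-D3(BJ)/def2-SVP in the gas phase.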